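Which bonds have to be made and broken in `Cl[C:6](=[CH2:5])[CH:8]=[O:9].CO[C:2](OC)=[CH2:1]>>CO[C:2]1(OC)[O:9][CH:8]=[C:6](Cl)[CH2:5][CH2:1]1`, and what do I allow for on its barrier?

As drawn, from left to right, this step is a hetero-Diels-Alder reaction of a heterodiene with an alkene.

Let us read it from the drawn structures, and start with the bonds. Two new bonds have to be made, C5-C1 and O9-C2. Nothing is broken outright. Each of the three double bonds C5-C6, C8-O9 and C1-C2 drops to a single bond, and C6-C8, drawn single in the reactant, rises to a double bond.

Now take the partners one at a time. In `Cl[C:6](=[CH2:5])[CH:8]=[O:9]` the heterodiene is the chain of four atoms C5, C6, C8 and O9, with C5 and O9 as its ends. C5 is a methylene end with two hydrogens, C6 carries the chlorine, C8 carries one hydrogen, and O9 is the carbonyl oxygen, bonded to C8 alone. In `CO[C:2](OC)=[CH2:1]` the alkene is C1 and C2. C1 is a methylene end with two hydrogens, and C2 carries two methoxy groups and no hydrogen.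

The product, `CO[C:2]1(OC)[CH2:1][CH2:5][C:6](Cl)=[CH:8][O:9]1`, holds a new six-membered ring of five carbons and one oxygen. In it C2 bears both methoxy groups and the ring oxygen O9, C6 keeps the chlorine on the new double bond to C8, and C1 and C5 are two neighbouring methylene groups.

On geometries from B3LYP-D3(BJ)/def2-SVP throughout: electronic energies in the gas phase, with barriers from the complex of the two partners. Counted from the separated molecules this step's barrier at B3LYP-D3(BJ)/def2-SVP is 1.8 kcal/mol: the two first bind to a complex 8.1 kcal/mol below them, and it is from that complex that the climb to the saddle point starts; so the barriers here count from it. The depth of the complex is no sharp number here: in a double-zeta basis close partners borrow each other's basis functions, and that lowers both the complex and the transition state by a few kcal/mol against the separated molecules. The barrier of this step: 9.9 kcal/mol at B3LYP-D3(BJ)/def2-SVP; 11.7 kcal/mol at B3LYP-D3(BJ)/def2-TZVP; the move, +1.8 kcal/mol. Over 153 steps of the class, computed alike, that change has a median of +1.6 kcal/mol; its middle eight tenths run from +1.1 kcal/mol to +2.1 kcal/mol: this step lies inside that span. In eight of ten or more of these steps the class's median, added to the barrier at B3LYP-D3(BJ)/def2-SVP, gave the barrier at B3LYP-D3(BJ)/def2-TZVP to within 0.5 kcal/mol: on a next step of the class computed alike allow for that much. For this step too the sum came within the allowance: 11.5 kcal/mol, 0.2 kcal/mol from its barrier at B3LYP-D3(BJ)/def2-TZVP; taken as it is, the barrier at B3LYP-D3(BJ)/def2-SVP misses that at B3LYP-D3(BJ)/def2-TZVP by 1.8 kcal/mol; this step is one of the 153 steps counted.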